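Let us begin with what the forecaster could see, and what not. It had the two drawn structures, the reactant `CO[C@H:5]1[CH2:4][C@H:9]1O` and the product `CO[CH2:5]/[CH:4]=[CH:9]\O`, the list of bonds that change, and the method. It had no number from any calculation.

What do the structures say to you? The reactant is a three-membered carbon ring made of C4, C5 and C9. C5 carries a methoxy group, C9 carries a hydroxy group, and C4 carries H4. In the product the ring is gone. C5-C9 breaks, C4-H4 breaks, C5-H4 forms, and C4-C9 rises to a double bond. The reacting atoms H4, C4, C9 and C5 form a ring of four atoms at the transition state.

How did the forecaster reason from there? The forecaster pictured a ring opening coupled to a hydrogen shift from one carbon to its neighbour. It reasoned that the ring bond would have to be all but severed for the hydrogen to swing across. The forecaster thought that the oxygen lone pairs on the two substituted carbons would stabilise the radical-like centres, so that the cleavage should cost less than in an unsubstituted ring. The forecaster reasoned that this kind of rearrangement would remain intrinsically costly, and it expected the two oxygen groups and the chosen functional to bring the barrier down somewhat. For the geometry, the forecaster expected the ring bond to be stretched beyond a normal single bond, and it expected the hydrogen to bridge the two carbons at like distances. The forecaster judged that an advanced cleavage and an unfinished hydrogen transfer should average to a central transition state.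

Now to the calculation, geometry to begin with. The saddle point has a single imaginary frequency of 531i cm-1. In the reactant the calculation gives C5-C9 at 1.50 Å in the reactant as the data set optimised it and C4-H4 at 1.09 Å. At the saddle point it gives C5-H4 at 1.16 Å and C4-H4 at 1.61 Å and C5-C9 at 1.58 Å at the transition state. Where does the hydrogen sit between its two carbons? The calculation gives this comparison: C5-H4 at the transition state, 1.16 Å, is shorter than C4-H4, 1.61 Å. The hydrogen thus bridges the two carbons less evenly than the forecaster expected. For the new bond you can set beside that C5-H4 at 1.10 Å in the product as the data set optimised it.

How far has each bond come? A word on definitions: charges are IAO charges and bond orders are Wiberg bond orders in the IAO basis, at B3LYP-D3(BJ)/def2-SVP on the data set's geometries. For the two bonds to hydrogen, C5-H4 has made 76% of its change in bond order at the transition state, and C4-H4 has made 78% of its change in bond order. For the ring bond, C5-C9 has made 12% of its change in bond order. The calculation also gives a C5-C9 bond order of 0.84 and a C4-C9 bond order of 1.12. Set the ring bond against each bond to hydrogen: at the transition state, C5-C9 is less advanced than C5-H4, and at the transition state, C5-C9 is less advanced than C4-H4. Over all three, the three forming and breaking bonds have made 55% of their change in bond order on average at the transition state.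

How high is the saddle point? The convention comes before the number: barriers are counted from the reactant as the data set optimised it; unless something else is named they are given in electronic energy, in the gas phase, at B97-D3/def2-mSVP. The energies at B97-D3/def2-mSVP are those of the data set of Grambow, Pattanaik and Green; the set checked that the motion of the imaginary mode fits the bonds that change and reports no path followed down from the saddle point; bond orders, charges and any energy named at B3LYP-D3(BJ)/def2-SVP are ours, on the data set's geometries. For the forward direction the calculation gives a barrier of 70.3 kcal/mol in electronic energy at B97-D3/def2-mSVP in the gas phase (above the reactant as the data set optimised it). For the two sides it gives a reaction energy of -17.7 kcal/mol in electronic energy at B97-D3/def2-mSVP in the gas phase (between the two sides as the data set optimised them). The way back has an 88.0 kcal/mol reverse barrier in electronic energy at B97-D3/def2-mSVP in the gas phase (above the product as the data set optimised it).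

Now the verdicts, item by item. On the height of the saddle point: the blind forecast of 50.0 kcal/mol for the barrier in electronic energy at B97-D3/def2-mSVP in the gas phase (above the reactant as the data set optimised it) came out 20.3 kcal/mol too low. On the new bond to hydrogen: the blind forecast of 1.40 Å for C5-H4 at the transition state came out 0.24 Å too long. On the ring bond: the forecast of 2.30 Å for C5-C9 came out 0.72 Å too long. On the position of the saddle point: the blind forecast that the transition state would be central holds: the transition state is central.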